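The forecaster saw the structures, the bonds that change, the level and the medium. It saw no number of the calculation. I start from the same drawing: `C[S@@:8](=[O:4])[CH2:5]/[CH:1]=[CH:9]/c1ccc(C#N)cc1>>C[S:8][O:4][C@H:9](c1ccc(C#N)cc1)[CH:1]=[CH2:5]`.

As drawn, from left to right, this step is a [2,3]-sigmatropic rearrangement of an allylic sulfoxide or selenoxide (the Mislow-Evans type).

I read the left side. S8 carries a methyl group, O4 and C5. C5 is joined to C1, and C1 is double-bonded to C9. C9 carries the ring with the cyano group in the para position. Now the right side. O4 stands between S8 and C9, and C5 is the end of a vinyl group. So C9-O4 forms and C5-S8 breaks. C1-C5 rises to a double bond. C9-C1 drops to a single bond. S8-O4 drops to a single bond too. The reacting atoms S8, O4, C9, C1 and C5 form a ring of five atoms at the transition state.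

Now the forecaster's reasoning. It reasoned that the cyano group would pull density from the ring and from C9. It thought C9 would then be a poorer partner for O4, but this mistakes the polarity: O4 is nucleophilic, and a nucleophile prefers an electron-poor carbon. The forecaster expected stronger conjugation in the reactant as well. On its reasoning, both effects should raise the barrier. The forecaster judged that the reactant should be favoured over the product. It argued that the sulfoxide would gain from its polar sulfur-oxygen bond and from the conjugated alkene. It reasoned that the product would have a weaker sulfur-oxygen single bond and an unconjugated vinyl group. The step should therefore be endergonic. The forecaster concluded that the transition state should resemble the product and lie late. It expected C5-S8 to be stretched well beyond a normal single bond. It expected C9-O4 to be fairly short but still longer than a normal bond.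

I turn to the calculation and fix the setting. The setting, unless another is named: free energy (low modes after Grimme, 1 atm), M06-2X/def2-TZVP//B3LYP-D3(BJ)/def2-SVP, the gas phase, with a barrier measured from the reactant at its lowest located minimum.

I take the two ends of the path. The calculation gives a 1.9 kcal/mol reaction energy in free energy (low modes after Grimme, 1 atm) between the reactant and the product, each at its lowest located minimum at M06-2X/def2-TZVP//B3LYP-D3(BJ)/def2-SVP in the gas phase.

Next I need the height of the pass. One set of structures, the saddle point and the minima on both sides as optimised at B3LYP-D3(BJ)/def2-SVP, gives a barrier in free energy (low modes after Grimme, 1 atm) above the reactant at its lowest located minimum in the gas phase of 12.5 kcal/mol at B3LYP-D3(BJ)/def2-SVP, 14.4 kcal/mol at B3LYP-D3(BJ)/6-31G(d), 25.5 kcal/mol at ωB97M-V/def2-TZVP, 19.1 kcal/mol at ωB97X-D/def2-SVP and 25.2 kcal/mol at M06-2X/def2-TZVP. The blind forecast of 23.0 kcal/mol for the barrier in free energy (low modes after Grimme, 1 atm) above the reactant at its lowest located minimum at M06-2X/def2-TZVP//B3LYP-D3(BJ)/def2-SVP in the gas phase lies 2.2 kcal/mol under the calculated value.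

Now the medium. Going from the gas phase to the SMD (solvation model based on density) continuum model of toluene at B3LYP-D3(BJ)/def2-SVP, in electronic energy, raises the barrier, counted from the reactant at its lowest located minimum, by 1.3 kcal/mol. Going from the gas phase to the SMD (solvation model based on density) continuum model of acetonitrile at B3LYP-D3(BJ)/def2-SVP, in electronic energy, raises the barrier, counted from the reactant at its lowest located minimum, by 2.3 kcal/mol.

I go to the saddle point itself. The optimised structure has a single imaginary frequency of 184i cm-1.

The bond being lost comes up now. I read C5-S8 at 1.89 Å at the reactant end of the path, then C5-S8 at 2.61 Å at the transition state. The forecast of 2.35 Å for C5-S8 is 0.26 Å shorter than the calculated value.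

On to the new bond. Its end point is C9-O4 at 1.43 Å at the product end of the path, and the saddle point has C9-O4 at 2.07 Å at the transition state. The forecast of 2.05 Å for C9-O4 is 0.02 Å shorter than the calculated value and counts as a hit.

Lengths alone leave me short of a yardstick. By bond order is meant the Wiberg bond order in the IAO basis, by charge the IAO charge, at B3LYP-D3(BJ)/def2-SVP.

I read C9-O4 with a bond order of 0.35 at the transition state and C5-S8 with a bond order of 0.27. The rest of the ring has C1-C5 with a bond order of 1.57, C9-C1 with a bond order of 1.35 and S8-O4 with a bond order of 1.16.

Charge is my next question. Oxygen has -0.87 e on O4 at the reactant end of the path, then -0.68 e on O4 at the transition state. Sulfur has 1.04 e on S8 at the reactant end of the path, then 0.64 e on S8 at the transition state.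

One question remains: how far along the path is the saddle point? C9-O4 stands at 36% of its change in bond order. C5-S8 stands at 67% of its change in bond order. At the transition state, C9-O4 is less advanced than C5-S8. The two forming and breaking bonds have made 51% of their change in bond order on average at the transition state. The blind forecast that the transition state would be late does not hold: this is a central transition state.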